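`O=[C:5]=[CH:1]Cl.Clc1ccccc1[CH:6]=[O:7]>>O=[C:5]1[C@H:1](Cl)[C@@H:6](c2ccccc2Cl)[O:7]1`

`O=[C:5]=[CH:1]F.Clc1ccccc1[CH:6]=[O:7]>>O=[C:5]1[C@@H:1](F)[C@H:6](c2ccccc2Cl)[O:7]1`

The two reactions shown share their class: either one, taken from left to right as drawn, is a [2+2] cycloaddition of a ketene with a carbonyl compound to a beta-lactone.

Both reactions share their aldehyde partner, a benzaldehyde whose ring carries a chlorine on the carbon ortho to the formyl group, with C6 as the aldehyde carbon and O7 as its oxygen. Both also share the ketene unit, in which C5 is the central carbon, double-bonded to its oxygen and to C1. The left-hand side of the chloro member holds chloroketene and this aldehyde as two separate molecules; the left-hand side of the fluoro member holds fluoroketene and the same aldehyde. The right-hand side of each is one molecule, with a four-membered ring of C1, C5, O7 and C6. Two new bonds stand there: C1-C6 forms between the terminal ketene carbon and the aldehyde carbon, and C5-O7 forms between the central ketene carbon and the aldehyde oxygen. Two double bonds of the left-hand side are gone: C1-C5 drops to a single bond and C6-O7 drops to a single bond. The one group changed is the halogen on C1: chlorine in the chloro member, fluorine in the fluoro member. On the left-hand side it sits on C1, an atom whose bonds change; on the right-hand side it sits on that atom as a ring carbon bonded to C5 and C6.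

At neither level is a structure relaxed again: reactants and products stand as optimised at B3LYP-D3(BJ)/def2-SVP; right-hand side less left-hand side, taken between the separate, relaxed molecules of the two sides: that is either member's reaction energy; reaction energies are ranked with their signs, the more negative being the lower, and not ranked at 1.0 kcal/mol or less apart; the four reaction energies are electronic energies, computed for the gas phase. For the reaction energy at B3LYP/def2-SVP the calculation returns -29.0 kcal/mol for the chloro member and -37.0 kcal/mol for the fluoro member, so that the fluoro member lies 8.0 kcal/mol lower. The chloro member's reaction energy at B3LYP-D3(BJ)/def2-SVP amounts to -35.2 kcal/mol, the fluoro member's to -41.8 kcal/mol; the fluoro member's reaction energy is the lower of the two, by 6.6 kcal/mol. Run the fluoro member's reaction forwards and the chloro member's backwards, on paper: the energy of that exchange is the fluoro member's reaction energy less the chloro member's. On going from B3LYP/def2-SVP to B3LYP-D3(BJ)/def2-SVP the reaction energy of the chloro member shifts by -6.2 kcal/mol, the one of the fluoro member by -4.8 kcal/mol; the difference was -8.0 kcal/mol and becomes -6.6 kcal/mol: a change of 1.4 kcal/mol. The count for this class covers 461 pairs built from 357 reactions: the median shift of a reaction energy is 5.4 kcal/mol in size, the median change of a difference 0.9 kcal/mol; eight in ten differences change by 1.5 kcal/mol or less; 396 pairs can be ranked at B3LYP/def2-SVP, and at B3LYP-D3(BJ)/def2-SVP the ranking is unchanged in 379, reversed in none and lost, as too close, in 17; the pairs counted for the class include this pair. Looking ahead to the next pair of this class, the difference at B3LYP-D3(BJ)/def2-SVP can be put equal to the one at B3LYP/def2-SVP, a rule that is off by 1.5 kcal/mol or less eight times out of ten; in 379 of the 396 ranked pairs the lower member stays the same; a difference changes by 0.9 kcal/mol in the median, a reaction energy on its own shifts by 5.4 kcal/mol: at least twice as much; the accuracy of either level is not what these counts test. For this pair the rule is off by 1.4 kcal/mol, a miss within the 1.5 kcal/mol that covers eight pairs in ten; the ranking is the same both times: the fluoro member lies lower at B3LYP/def2-SVP and at B3LYP-D3(BJ)/def2-SVP.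

How often such an estimate holds was counted on some computed cases of the class; for further cases it may hold less often.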